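`[CH2:9]=[O+:5][O-:1].COc1ccccc1[CH:6]=[CH2:7]`

Two bonds have to be made here, C9-C6 and O1-C7, in the reaction as drawn: `[CH2:9]=[O+:5][O-:1].COc1ccccc1[CH:6]=[CH2:7]>>COc1ccccc1[C@@H:6]1[CH2:9][O:5][O:1][CH2:7]1`. As drawn, from left to right, this step is a 1,3-dipolar cycloaddition of a carbonyl oxide to an alkene. The carbonyl oxide `[CH2:9]=[O+:5][O-:1]` is a chain of three atoms: C9, a methylene end with two hydrogens, is double-bonded to O5, which carries a formal positive charge, and O5 is joined to O1, which carries a formal negative charge. The alkene `[CH2:7]=[CH:6]c1ccccc1OC` has C6 and C7 as its double-bonded pair. C7 is a terminal methylene carbon with two hydrogens. C6 bears one hydrogen and a benzene ring, and the ring carbon next to the point of attachment carries a methoxy group. The product `COc1ccccc1[CH:6]1[CH2:9][O:5][O:1][CH2:7]1` is a saturated five-membered ring of two adjacent oxygen atoms and three carbon atoms, with the methoxy-bearing benzene ring as its one substituent. On the product side, C9-C6 is a new bond joining the methylene end of the carbonyl oxide to the aryl-bearing alkene carbon, and O1-C7 is a new bond joining the terminal oxygen to the methylene carbon of the alkene. No drawn bond breaks outright: C9-O5 drops to a single bond and C6-C7 drops to a single bond. The formal charges on O5 and O1 are gone, and C6 is drawn with a stereo mark but is not a stereocentre, as only the atom labels tell its two ring arms apart. Electronic energies in the gas phase are used throughout; by reaction energy is meant the difference between the separate, relaxed molecules of the two sides; both levels are run on one set of geometries, from B3LYP-D3(BJ)/def2-SVP. This step's reaction energy is -65.2 kcal/mol at B3LYP-D3(BJ)/def2-SVP and -58.5 kcal/mol at B3LYP-D3(BJ)/def2-TZVP: the reaction energy shifts by +6.7 kcal/mol. Within the class, over 241 counted steps, the median shift is +7.1 kcal/mol, with eight of ten between +6.5 kcal/mol and +8.1 kcal/mol; this step is among those counted and lies inside that span. As to a further step of the class, add 7.1 kcal/mol to the value at B3LYP-D3(BJ)/def2-SVP, and the result estimates its reaction energy at B3LYP-D3(BJ)/def2-TZVP, give or take 1.0 kcal/mol, that span's farthest reach from its median; it is the shift's spread that the margin measures: how near either level comes to the true value is another matter. On this step: -65.2 kcal/mol plus 7.1 kcal/mol gives -58.1 kcal/mol; the value computed at B3LYP-D3(BJ)/def2-TZVP is -58.5 kcal/mol, a gap of 0.4 kcal/mol, inside the margin. B3LYP-D3(BJ)/def2-TZVP puts this step's reaction energy too high: on the same geometries ωB97M-V/def2-TZVP gives -69.5 kcal/mol.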